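What can be read off the drawing before any energy is asked for? In `Clc1cccc([C:8]#[N+:1][O-:5])c1` the carbon C8 carries a phenyl ring with a chlorine in the meta position, and it is joined through N1 to the terminal oxygen O5, which bears the formal negative charge. In `C1[CH:2]=[CH:7]1` the atoms C2 and C7 share a double bond inside a ring of three carbons, and their only other neighbour is the methylene carbon. The product `Clc1cccc([C:8]2=[N:1][O:5][C@H:7]3C[C@@H:2]23)c1` tells what must happen: C8-C2 forms and O5-C7 forms, C8-N1 drops to a double bond, and C2-C7 drops to a single bond. The reacting atoms make a ring of five atoms at the transition state.

How high should the climb be, and how much energy should come back? The forecaster reasoned that the double bond in the small ring is badly distorted and that saturating C2 and C7 would relieve part of that. It expected the addition to be more exothermic than one to an ordinary alkene, and it expected a reduced barrier as well, since the alkene should already be bent toward the geometry of the transition state. The forecaster thought that the aryl group and its chlorine would stabilise the starting dipole slightly, and that this would add something to the barrier.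

Which convention must be fixed before a number means anything? Here the level is ωB97M-V/def2-TZVP//B3LYP-D3(BJ)/def2-SVP in the gas phase and the energies are given in electronic energy, unless something else is named; a barrier is counted from the separated molecules. For the climb, the blind forecast of 9.0 kcal/mol for the barrier in electronic energy above the separated molecules at ωB97M-V/def2-TZVP//B3LYP-D3(BJ)/def2-SVP in the gas phase came out 0.2 kcal/mol too low, which counts as a hit. On the energy returned, the blind forecast of -65.0 kcal/mol for the reaction energy in electronic energy between the separate, relaxed molecules of the two sides at ωB97M-V/def2-TZVP//B3LYP-D3(BJ)/def2-SVP in the gas phase came out 11.4 kcal/mol too high.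

What does the same saddle point give when only the level is changed? With the geometries kept, the barrier in electronic energy above the separated molecules in the gas phase, always with the saddle point and the minima on both sides as optimised at B3LYP-D3(BJ)/def2-SVP, comes to 5.2 kcal/mol at B3LYP-D3(BJ)/def2-SVP, 7.4 kcal/mol at B3LYP-D3(BJ)/def2-TZVP, 10.1 kcal/mol at M06-2X/6-311+G(d,p), 9.7 kcal/mol at ωB97X-D/6-311+G(d,p) and 9.2 kcal/mol at ωB97M-V/def2-TZVP. Counted against the geometry's own level, in electronic energy in the gas phase, the change from B3LYP-D3(BJ)/def2-SVP to B3LYP-D3(BJ)/def2-TZVP//B3LYP-D3(BJ)/def2-SVP raises the barrier, counted from the separated molecules, by 2.1 kcal/mol. Next, in electronic energy in the gas phase, the change from B3LYP-D3(BJ)/def2-SVP to M06-2X/6-311+G(d,p)//B3LYP-D3(BJ)/def2-SVP raises the barrier, counted from the separated molecules, by 4.8 kcal/mol. Likewise, in electronic energy in the gas phase, the change from B3LYP-D3(BJ)/def2-SVP to ωB97X-D/6-311+G(d,p)//B3LYP-D3(BJ)/def2-SVP raises the barrier, counted from the separated molecules, by 4.5 kcal/mol.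

And what does a surrounding medium do? For the first acetonitrile model, going from the gas phase to a conductor-like polarizable continuum model of acetonitrile at B3LYP-D3(BJ)/def2-SVP, in electronic energy, raises the barrier, counted from the separated molecules, by 1.3 kcal/mol. With the other one, going from the gas phase to the SMD (solvation model based on density) continuum model of acetonitrile at B3LYP-D3(BJ)/def2-SVP, in electronic energy, raises the barrier, counted from the separated molecules, by 1.6 kcal/mol. Turning to toluene, going from the gas phase to a conductor-like polarizable continuum model of toluene at B3LYP-D3(BJ)/def2-SVP, in electronic energy, moves the barrier, counted from the separated molecules, by 0.7 kcal/mol, which counts as about the same. Finally, going from the gas phase to the SMD (solvation model based on density) continuum model of toluene at B3LYP-D3(BJ)/def2-SVP, in electronic energy, raises the barrier, counted from the separated molecules, by 1.7 kcal/mol.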